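Water across an imine double bond, but the wrong way round: that, I note, is what the forecaster thought on seeing the structures. The forecaster reasoned that the imine carbon should be the end that takes oxygen, and that nitrogen should be the end that takes the proton. Here the oxygen would have to go to nitrogen and the hydrogen to carbon. The forecaster argued that a cramped four-atom ring would give poor overlap for the moving hydrogen, so the barrier was expected to lie above that of a polarity-matched hydration. The acryloyl group on nitrogen was expected to offer no help. The forecaster judged that a weak nitrogen-oxygen bond would replace a strong bond of water and a pi bond, so the step should be roughly thermoneutral. It reasoned that the saddle point should therefore sit in the middle of the path. The nitrogen-oxygen distance was expected to be shortened yet still longer than a single bond, and the hydrogen was pictured roughly midway toward carbon.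

Now I go through the structures myself. I have `C=CC(=O)[N:8]=[CH2:4]` and `[OH2:1]`, and I want `C=CC(=O)[N:8]([OH:1])[CH3:4]`. I name the pieces of the puzzle: partner A is `[OH2:1]`, which bears O1 and H1, and partner B is `C=CC(=O)[N:8]=[CH2:4]`, which bears C4 and N8. I list the changes. C4-H1 forms. N8-O1 forms. O1-H1 breaks. C4-N8 drops to a single bond. The four reacting atoms O1, H1, C4 and N8 close a ring of four at the transition state. That is the whole event.

I look at geometry next. I start with the new bond to nitrogen. The optimised saddle point has N8-O1 at 1.99 Å at the transition state, against N8-O1 at 1.39 Å at the product end of the path. On this distance, the blind forecast of 1.85 Å for N8-O1 at the transition state was 0.14 Å too short, which counts as a hit.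

Then the bond inside water. It begins as O1-H1 at 0.97 Å at the reactant end of the path and the saddle point shows O1-H1 at 1.41 Å at the transition state. The forecast of 1.30 Å for O1-H1 was 0.11 Å too short, which counts as a hit. The hydrogen has a new neighbour too, and I find C4-H1 at 1.27 Å.

How far along is each bond? I need a convention: the charges are IAO charges and the bond orders are of Wiberg's kind, in the IAO basis, at B3LYP-D3(BJ)/def2-SVP. With that in hand, N8-O1 has made 53% of its change in bond order at the transition state, and O1-H1 has made 59% of its change in bond order. For the carbon end, C4-H1 has made 57% of its change in bond order. I take the overall figure: on average the three forming and breaking bonds stand at 56% of their change in bond order. As to where the saddle point lies on the path, the blind forecast that the transition state would be central holds: this is a central transition state.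

Now the cost. I fix the terms: energies are given in electronic energy at ωB97M-V/def2-TZVP//B3LYP-D3(BJ)/def2-SVP in the gas phase, unless something else is named, and a barrier is counted from the separated molecules. I split the climb between the partners. Bending and stretching takes 80.9 kcal/mol of electronic energy to distort partner A into its transition-state shape at B3LYP-D3(BJ)/def2-SVP in the gas phase. The other side needs 13.1 kcal/mol of electronic energy to distort partner B into its transition-state shape at B3LYP-D3(BJ)/def2-SVP in the gas phase. What comes back is an electronic interaction energy of -20.6 kcal/mol between the two distorted partners at the transition state at B3LYP-D3(BJ)/def2-SVP in the gas phase. At the geometry level I get a barrier in electronic energy above the separated molecules at B3LYP-D3(BJ)/def2-SVP in the gas phase that comes to 73.3 kcal/mol. The refined energy yields a barrier in electronic energy above the separated molecules at ωB97M-V/def2-TZVP//B3LYP-D3(BJ)/def2-SVP in the gas phase that comes to 82.6 kcal/mol. For the height of the climb, the blind forecast of 56.0 kcal/mol for the barrier in electronic energy above the separated molecules at ωB97M-V/def2-TZVP//B3LYP-D3(BJ)/def2-SVP in the gas phase was 26.6 kcal/mol too low.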